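The bonds to be made and broken carry the atom labels of `CC(=O)[C:7]#[N+:3][O-:9].CN(C)C(=O)[CH:8]=[CH2:6]>>CC(=O)[C:7]1=[N:3][O:9][C@H:8](C(=O)N(C)C)[CH2:6]1`.

The step drawn here, read from left to right, is a 1,3-dipolar cycloaddition of a nitrile oxide to an alkene.

The nitrile oxide `CC(=O)[C:7]#[N+:3][O-:9]` is a chain of C7, N3 and O9, with a triple bond C7-N3, a formal positive charge on N3 and a formal negative charge on O9; an acetyl group sits on C7. Its partner `[CH2:6]=[CH:8]C(=O)N(C)C` is the dimethylamide of acrylic acid. The double bond C6-C8 of this molecule ends in a methylene group at C6, and C8 bears one hydrogen and the carbonyl carbon of the dimethylamide group. The product side holds one molecule, `CC(=O)[C:7]1=[N:3][O:9][C@H:8](C(=O)N(C)C)[CH2:6]1`, which has no formal charges and contains a five-membered ring of C7, N3, O9, C8 and C6. Two bonds form: C7-C6 links the two carbon atoms, and O9-C8 closes the ring. No pair of atoms bonded on the left is separated on the right. C6-C8 drops to a single bond, and C7-N3 is drawn as a double bond in the product. C8 is a stereocentre as drawn, carrying its hydrogen and the dimethylamide group.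

One set of geometries, optimised at B3LYP-D3(BJ)/def2-SVP, serves both levels; electronic energies in the gas phase are used throughout; a reaction energy is the difference between the separate, relaxed molecules of the two sides.

For this step the calculation gives a reaction energy of -52.2 kcal/mol at M06-2X/def2-TZVP and of -55.2 kcal/mol at ωB97M-V/def2-TZVP, a shift of -3.0 kcal/mol.

For this class (1,539 counted steps), the same change of level shifts the reaction energy by -4.3 kcal/mol in the median, by -5.1 kcal/mol to -3.3 kcal/mol in eight of ten; among those counted, this step lies over that span.

Given a further step of the class, the class's rule gives that step's reaction energy at ωB97M-V/def2-TZVP as the one at M06-2X/def2-TZVP less 4.3 kcal/mol, give or take 1.0 kcal/mol (how far that span reaches from its median); what the margin covers is the shift's spread among the counted steps, not the error of either level.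

On this step: -52.2 kcal/mol less 4.3 kcal/mol gives -56.5 kcal/mol, where ωB97M-V/def2-TZVP gives -55.2 kcal/mol; the two values lie 1.3 kcal/mol apart, outside the margin.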